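`CC(C)(C)[N+:1](=[CH2:7])[O-:5].Cl[C:3]#[CH:6]`

Two bonds have to be made here: C7-C3 forms, and O5-C6 forms. No bond is cut outright. The starting materials are `CC(C)(C)[N+:1](=[CH2:7])[O-:5]`, where N1 carries a tert-butyl group, a formal positive charge, a double bond to the methylene carbon C7 and a single bond to the negatively charged O5, and the chloroalkyne `Cl[C:3]#[CH:6]`, where C3 bears the chlorine and C6 bears a hydrogen. The product is `CC(C)(C)[N:1]1[CH2:7][C:3](Cl)=[CH:6][O:5]1`, a five-membered ring in which the chlorine still stands on C3.

Reading the drawings from left to right, C7-N1 drops to a single bond, and the triple bond C3-C6 drops to a double bond. The formal charges on N1 and O5 are gone in the product. The methylene end C7 is joined to the chlorine-bearing carbon, and O5 to the carbon that has the hydrogen. At the transition state the reacting atoms C7, N1, O5, C6 and C3 form a ring of five atoms.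

What do I want to know as somebody who plans to use this ring closure? How high is the climb? Where on the way does the top lie? How long are the two new bonds at the top, and how much bonding do they hold there? And does the path pass through anything between the starting pair and the ring?

Some conventions are needed for the numbers. For the energies, what follows is electronic energy at B3LYP-D3(BJ)/def2-SVP in the gas phase wherever nothing else is named, with each barrier counted from the complex of the two partners. For the bonding, the bond orders are of Wiberg's kind, in the IAO basis and the charges are IAO charges.

On the question of stops along the way, the path has a single stage. That leaves one top to find, and the things to look at there are the two gaps, carbon to carbon and oxygen to carbon. In the calculation, 35% into the stretch of the path in which the bonds change, the electronic energy at B3LYP-D3(BJ)/def2-SVP in the gas phase stands at 16.3 kcal/mol above the complex of the two partners; C7-C3 is 2.17 Å long (bond order 0.34), O5-C6 is 2.17 Å long (0.30). As for the place of the top, the transition state comes at 35% of the stretch of the path in which the bonds change, and judged by how far the bond changes have come, the transition state is early.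

The height of the climb is then a barrier in electronic energy above the complex of the two partners at B3LYP-D3(BJ)/def2-SVP in the gas phase that comes to 16.3 kcal/mol. A second treatment of the same geometries yields a barrier in electronic energy above the complex of the two partners at ωB97M-V/def2-TZVP//B3LYP-D3(BJ)/def2-SVP in the gas phase that comes to 19.4 kcal/mol.

Do the two new bonds keep pace with one another on the way across? For the carbon-carbon bond, C7-C3 reaches half of its change at 45% of the stretch of the path in which the bonds change. For the oxygen-carbon bond, O5-C6 reaches half of its change at 56% of that stretch.

What remains is the product end of the path, where the question is what the two new ring bonds look like and where the energy stands. Close to the end, 97% into the stretch of the path in which the bonds change, the electronic energy at B3LYP-D3(BJ)/def2-SVP in the gas phase stands at 33.5 kcal/mol below the complex of the two partners; C7-C3 is 1.53 Å long (bond order 0.97), O5-C6 is 1.48 Å long (0.98).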